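Which groups sit on the reacting atoms? The step as drawn is `Fc1c(F)c(F)c([N:7]=[N+:6]=[N-:9])c(F)c1F.C[C:3]1=[CH:2]C1>>C[C@@:3]12C[C@@H:2]1[N:7](c1c(F)c(F)c(F)c(F)c1F)[N:6]=[N:9]2`. N7 carries a pentafluorophenyl ring and is joined through N6 to the terminal N9. C3 carries a methyl group and C2 a hydrogen, and these two carbons form the double bond of a three-membered ring. Two bonds form: N7-C2 and N9-C3. C2-C3 and N6-N7 drop to single bonds, and a five-membered ring closes onto the three-membered ring.

The step drawn here, read from left to right, is a 1,3-dipolar cycloaddition of an azide to an alkene.

What should such a pair cost? The forecaster reasoned that the pentafluorophenyl group would make the azide the electron-poor partner. It expected the methyl group on C3 to raise the filled orbital of the alkene, and that match should ease the climb. The forecaster judged the bent ring double bond to be the larger factor. It mistakenly assumed that this bond's carbons already lean toward the tetrahedral shape they would take in the product, when in fact they are strained but planar. The forecaster concluded that this pair would react far more readily than an open-chain alkene. For the reaction energy it expected the ordinary release of an azide-alkene addition plus the energy freed from the three-membered ring.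

Two things have to be known before any of that can be weighed: how high the saddle point stands and in which energy it is counted. The level is ωB97M-V/def2-TZVP//B3LYP-D3(BJ)/def2-SVP in the gas phase, the energies are given in electronic energy and a barrier is counted from the separated molecules, unless something else is named. On that footing the calculation reports a barrier that comes to 13.1 kcal/mol in electronic energy above the separated molecules at ωB97M-V/def2-TZVP//B3LYP-D3(BJ)/def2-SVP in the gas phase. The blind forecast of 12.0 kcal/mol for the barrier in electronic energy above the separated molecules at ωB97M-V/def2-TZVP//B3LYP-D3(BJ)/def2-SVP in the gas phase was 1.1 kcal/mol too low, which counts as a hit.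

But is a bare electronic energy the number a chemist wants? Zero-point energy is the vibrational energy that a molecule keeps even at absolute zero. With that term included, the saddle point stands at a barrier that comes to 14.0 kcal/mol in electronic energy with zero-point energy above the separated molecules at ωB97M-V/def2-TZVP//B3LYP-D3(BJ)/def2-SVP in the gas phase. For enthalpy, the figure is a barrier that comes to 13.5 kcal/mol in enthalpy above the separated molecules at ωB97M-V/def2-TZVP//B3LYP-D3(BJ)/def2-SVP in the gas phase. Free energy is the next test. The harmonic treatment gives a barrier that comes to 26.1 kcal/mol in free energy (harmonic, 1 atm) above the separated molecules at ωB97M-V/def2-TZVP//B3LYP-D3(BJ)/def2-SVP in the gas phase. Do the low modes change the answer? Treated after Grimme, they lead to a barrier that comes to 27.2 kcal/mol in free energy (low modes after Grimme, 1 atm) above the separated molecules at ωB97M-V/def2-TZVP//B3LYP-D3(BJ)/def2-SVP in the gas phase. The standard state remains to be asked about. In the harmonic treatment it brings a barrier that comes to 24.2 kcal/mol in free energy (harmonic, 1 M) above the separated molecules at ωB97M-V/def2-TZVP//B3LYP-D3(BJ)/def2-SVP in the gas phase. With the low modes after Grimme, the same change brings a barrier that comes to 25.3 kcal/mol in free energy (low modes after Grimme, 1 M) above the separated molecules at ωB97M-V/def2-TZVP//B3LYP-D3(BJ)/def2-SVP in the gas phase.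

Where does the step lead? The path closes with a reaction energy of -50.0 kcal/mol in electronic energy between the minima at the two ends of the path at ωB97M-V/def2-TZVP//B3LYP-D3(BJ)/def2-SVP in the gas phase. The geometry calculation has a reaction energy of -44.7 kcal/mol in electronic energy between the minima at the two ends of the path at B3LYP-D3(BJ)/def2-SVP in the gas phase. The two sides stand at a reaction energy of -55.2 kcal/mol in electronic energy between the separate, relaxed molecules of the two sides at ωB97M-V/def2-TZVP//B3LYP-D3(BJ)/def2-SVP in the gas phase. The blind forecast of -56.0 kcal/mol for the reaction energy in electronic energy between the separate, relaxed molecules of the two sides at ωB97M-V/def2-TZVP//B3LYP-D3(BJ)/def2-SVP in the gas phase was 0.8 kcal/mol too low, which counts as a hit.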